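I start with what is drawn: `CCC(=O)/[CH:3]=[CH:4]/[O:2][CH2:9]/[CH:5]=[CH:8]\C`. O2 links two pieces. On one side sits the C3-C4 double bond, and C3 carries the propanoyl ketone. On the other side sits the methylene C9, then the C5-C8 double bond, and C8 carries a methyl group. The product is `CCC(=O)[C@@H:3]([C@H:8](C)[CH:5]=[CH2:9])[CH:4]=[O:2]`. I walk the six reacting atoms. C3-C8 forms. O2-C9 breaks. C4-O2 rises to a double bond, an aldehyde. C9-C5 rises to a double bond, a terminal vinyl group. C3-C4 drops to a single bond. C5-C8 drops to a single bond. The reacting atoms form a ring of six at the transition state, in the boat shape, with the ketone's carbonyl group s-trans to the reacting C3-C4 double bond.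

How high should this be? The forecaster reasoned that the ketone stabilizes the starting ether through conjugation, but that it also polarizes the ether and helps the bond-forming end. On balance it expected some help from the ketone against an unsubstituted ether. The methyl on C8 was expected to add a little cost. The forecaster thought that a boat would cost extra over a chair.

And the reaction energy? The forecaster expected a clear release of energy from making a carbonyl group and a new carbon-carbon single bond. It reasoned that the lost conjugation and the change from an internal to a terminal alkene would take some of that back.

Now I need numbers, and a convention: the level is ωB97M-V/def2-TZVP//B3LYP-D3(BJ)/def2-SVP in the gas phase and the energies are given in electronic energy, unless something else is named; a barrier is counted from the reactant at its lowest located minimum. The saddle point then stands at a barrier of 37.3 kcal/mol in electronic energy above the reactant at its lowest located minimum at ωB97M-V/def2-TZVP//B3LYP-D3(BJ)/def2-SVP in the gas phase. On the height: the blind forecast of 29.0 kcal/mol for the barrier in electronic energy above the reactant at its lowest located minimum at ωB97M-V/def2-TZVP//B3LYP-D3(BJ)/def2-SVP in the gas phase lies 8.3 kcal/mol under the calculated value. For the two ends of the step, the blind forecast of -15.0 kcal/mol for the reaction energy in electronic energy between the separate, relaxed molecules of the two sides at ωB97M-V/def2-TZVP//B3LYP-D3(BJ)/def2-SVP in the gas phase lies 3.0 kcal/mol under the calculated value.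

That was one way of quoting this saddle point. I change the kind of energy, one step at a time. With zero-point energy, going from electronic energy to electronic energy with zero-point energy at B3LYP-D3(BJ)/def2-SVP in the gas phase lowers the barrier, counted from the reactant at its lowest located minimum, by 1.5 kcal/mol. Next the enthalpy: going from electronic energy to enthalpy at B3LYP-D3(BJ)/def2-SVP in the gas phase lowers the barrier, counted from the reactant at its lowest located minimum, by 2.0 kcal/mol. The harmonic treatment of the vibrations then yields a barrier of 37.7 kcal/mol in free energy (harmonic, 1 atm) above the reactant at its lowest located minimum at ωB97M-V/def2-TZVP//B3LYP-D3(BJ)/def2-SVP in the gas phase.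

The soft vibrations can be handled another way. After Grimme, each vibration's entropy is placed between that of a harmonic oscillator and that of a free rotor, closer to the rotor the softer the vibration, while zero-point energy and enthalpy stay harmonic. With that treatment I get a barrier of 37.0 kcal/mol in free energy (low modes after Grimme, 1 atm) above the reactant at its lowest located minimum at ωB97M-V/def2-TZVP//B3LYP-D3(BJ)/def2-SVP in the gas phase. Changing the standard state leaves me with a barrier of 37.0 kcal/mol in free energy (low modes after Grimme, 1 M) above the reactant at its lowest located minimum at ωB97M-V/def2-TZVP//B3LYP-D3(BJ)/def2-SVP in the gas phase.

Last, the starting point of the count. Following the path back from the saddle point ends in a minimum of its own, and from there the calculation has a barrier of 36.6 kcal/mol in electronic energy above the minimum at the reactant end of the path at ωB97M-V/def2-TZVP//B3LYP-D3(BJ)/def2-SVP in the gas phase.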